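Good morning, everyone. Put your pens down for a moment and look at the two partners as they stand at the reactant end of the path. Here is the reaction as drawn: `C=C/[CH:7]=[N+:2](\C)[CH2-:3].C[Se][CH:9]=[CH2:4]>>C=C[C@H:7]1[N:2](C)[CH2:3][C@@H:9]([Se]C)[CH2:4]1`.

As drawn, from left to right, this step is a 1,3-dipolar cycloaddition of an azomethine ylide to an alkene.

Take the left-hand partner. N2 carries the formal positive charge and a methyl group. It is double-bonded to C7, which bears a vinyl group, and single-bonded to C3, a methylene carbon with the formal negative charge. Now the right-hand partner. C9 and C4 share the double bond: C4 is a bare methylene end, and C9 carries the selenium with its methyl group.

What must change? Read across the arrow. Two new bonds form, C7-C4 and C3-C9. The atoms C7, N2, C3, C9 and C4 then make up a five-membered ring, with the vinyl group on C7, the methyl group on N2 and the selenium on C9. C7-N2 drops to a single bond, C4-C9 drops to a single bond, and N2 and C3 carry no formal charge on the right-hand side. The transition state in this calculation is endo, its reacting atoms forming a ring of five.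

The drawing leaves several things open, and you should hold on to them as we walk the path. Where does the transition state lie? How high is it? Do the two new bonds change together or one after the other?

Two conventions come in here. What follows is electronic energy at B3LYP-D3(BJ)/def2-SVP in the gas phase wherever nothing else is named, with each barrier counted from the complex of the two partners. In addition, bond orders are Wiberg bond orders in the IAO basis.

Now to the molecule. Fix your eyes on the two carbon pairs that are to bond, C7 with C4 and C3 with C9. At 2% of the stretch of the path in which the bonds change the electronic energy at B3LYP-D3(BJ)/def2-SVP in the gas phase is 0.6 kcal/mol above the complex of the two partners, with C7-C4 at 2.66 Å (bond order 0.12), C3-C9 at 2.71 Å (0.12).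

Where, then, is the top of the climb? The transition state lies at 28% of the stretch of the path in which the bonds change. Judged by how far the bond changes have come, the transition state is early. And its height? The climb comes out as a barrier of 1.9 kcal/mol in electronic energy above the complex of the two partners at B3LYP-D3(BJ)/def2-SVP in the gas phase. Beside it stands a barrier of 2.2 kcal/mol in electronic energy above the complex of the two partners at ωB97M-V/def2-TZVP//B3LYP-D3(BJ)/def2-SVP in the gas phase.

Stay at that saddle point and look at the two new bonds. Which of them has come further there? C3-C9 and C7-C4 are about equally far along at the transition state. Then ask, for each of the two, where on the stretch its change reaches the midway mark. C3-C9 is half changed at 50% of the stretch of the path in which the bonds change, and C7-C4 is half changed at 52% of that stretch. What about the shape of the path as a whole, how many stages does it have? The path runs in one stage.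

One more stop, on the far side of the saddle point. Here look at the ring atoms C7, N2, C3, C9 and C4, and at the same two carbon pairs. At 73% of the stretch of the path in which the bonds change the electronic energy at B3LYP-D3(BJ)/def2-SVP in the gas phase is 16.0 kcal/mol below the complex of the two partners, with C7-C4 at 1.98 Å (bond order 0.73), C3-C9 at 1.91 Å (0.77). The point at 73% of that stretch is not the path's end: its energy stands 32.6 kcal/mol above the minimum at the product end of the path. The calculation gives a reaction energy of -48.6 kcal/mol in electronic energy between the minima at the two ends of the path at B3LYP-D3(BJ)/def2-SVP in the gas phase. For steps of this kind the more reliable ωB97M-V/def2-TZVP puts the reaction energy about 9 kcal/mol lower than B3LYP-D3(BJ)/def2-SVP does, which would make it about -58 kcal/mol for this step.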